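`C[C@@H]1N(c2ccc(C#N)c3ccccc23)CC[C:4]1=[O:2].[RuH2:1]<-1<-2(<-[P](C)(C)CC[NH:5]2CC[P]1(C)C)<-[C-]#[O+]`

I begin with the organic partner, a ketone. C4 carries O2 and sits in a five-membered ring. The ring nitrogen holds a cyanonaphthyl group, and a carbon with a methyl group stands between that nitrogen and C4. In the drawing, this molecule has no bond to ruthenium.

Here is the step: `C[C@@H]1N(c2ccc(C#N)c3ccccc23)CC[C:4]1=[O:2].[RuH2:1]<-1<-2(<-[P](C)(C)CC[NH:5]2CC[P]1(C)C)<-[C-]#[O+]>>C[C@@H]1N(c2ccc(C#N)c3ccccc23)CC[C@@H:4]1[O-:2].[RuH+:1]<-1<-2(<-[P](CC[NH:5]2CC[P]1(C)C)(C)C)<-[C-]#[O+]`.

What happens here is the shift of a hydride from a pincer complex of ruthenium to a carbonyl group, as far as the ion pair.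

I turn to the metal. Ru1 carries H1 and a further hydride. The ligands of Ru1 at the start include carbon monoxide and an amine pincer with two dimethylphosphino arms. N5 is the pincer's amine nitrogen, and it bears H5.

OrbMol v2 (a neural network potential) produced the energies and coordinates.

Now I mark the moving atoms. By the drawing, C4-H1 forms while Ru1-H1 breaks. In the end structure, C4 bears the former H1 and the oxide O2, and ruthenium carries a positive charge.

I still have questions. Are the partners already together before H1 moves? Does N5 stay on Ru1 at the saddle? What is the C4-O2 length there? Does H1 part from Ru1 entirely? What becomes of H5?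

I take the reactant form first. The two drawn molecules make up one complex at the start. No bond lengths are given for the start and the end, as too few were checked.

Next I follow H1 in transit. C4-H1 comes to 1.65 Å in the transition structure, and Ru1-H1 stands at 1.75 Å in the transition state. The angle Ru1-H1-C4 measures 143° at the saddle. I check the carbonyl and the pincer. O2-C4 stands at 1.24 Å in the transition structure. Ru1-N5 measures 2.19 Å at the saddle. Then I look at the amine hydrogen. O2···H5 comes to 1.95 Å in the transition state, while at the transition state N5-H5 stands at 1.03 Å. The angle N5-H5-O2 measures 148° in the transition state.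

I finish the geometry with the product form. At the end H1 still bridges to Ru1, a contact that is not drawn. H5 stays on N5, and at the end it holds O2 in an ion pair, and its own move was not followed.

Now I want the energies.

OrbMol v2 imitates ωB97M-V/def2-TZVPD; a small network taught at that level on like steps corrected the electronic energies.

I set my zero first.

Barriers are counted from the first minimum, as gas-phase electronic energy.

The path crosses a saddle point 6.5 kcal/mol above the start.

One conformer and arrangement of the partners was followed, and a lower one is not ruled out.

The step ends 2.1 kcal/mol above its start. The electronic energies contain no zero-point energy, while a hydrogen moves in this step.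

This is a single step of the cycle, from a complex taken as formed.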